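The forecaster thought of one atom on seeing these structures: the saturated ring carbon that carries two groups. The step as drawn is `CO[C:7](=O)[C@:2]1(C)[CH:3]=[CH:1][C:5](c2ccoc2)=[CH:9]1>>CO[C:7](=O)[C@@H:9]1[C:2](C)=[CH:3][CH:1]=[C:5]1c1ccoc1`. The step drawn here, read from left to right, is a [1,5]-sigmatropic shift of an acyl group around a cyclopentadiene ring. In the reactant, C2 bears a methyl group and the ester carbon C7. The five-membered ring runs through C2, C3, C1, C5 and C9, its double bonds lie at C1-C3 and C9-C5, and a furyl ring stands on C5. C7-C9 forms and C7-C2 breaks, so the ester carbon passes from C2 to its ring neighbour C9. C2-C3 rises to a double bond, as does C5-C1, while C9-C5 and C1-C3 drop to single bonds. C9 ends up carrying a hydrogen and the ester group, and the methyl group stays on C2.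

The forecaster expected the ester to be a good migrating group because C7 could use its pi system to bridge both ring carbons. The forecaster reasoned that a simple alkyl carbon would lack this bridging interaction. The barrier should therefore lie under that of an alkyl shift and above that of a hydrogen shift. The forecaster pictured C7 bridging C2 and C9 roughly symmetrically, with the breaking bond a little longer than the forming one. Making and breaking should run nearly in synchrony and the step should be mildly downhill, so the transition state should sit close to the midpoint.

The energies come next. The level is ωB97M-V/def2-TZVP//B3LYP-D3(BJ)/def2-SVP in the gas phase and the energies are given in electronic energy with zero-point energy, unless something else is named; a barrier is counted from the reactant at its lowest located minimum. For the overall step the calculation gives a reaction energy of -4.2 kcal/mol in electronic energy with zero-point energy between the separate, relaxed molecules of the two sides at ωB97M-V/def2-TZVP//B3LYP-D3(BJ)/def2-SVP in the gas phase. The climb itself comes out as a barrier in electronic energy with zero-point energy above the reactant at its lowest located minimum at ωB97M-V/def2-TZVP//B3LYP-D3(BJ)/def2-SVP in the gas phase that comes to 29.7 kcal/mol. The blind forecast of 27.0 kcal/mol for the barrier in electronic energy with zero-point energy above the reactant at its lowest located minimum at ωB97M-V/def2-TZVP//B3LYP-D3(BJ)/def2-SVP in the gas phase lies 2.7 kcal/mol under the calculated value.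

The geometry of the saddle point begins with the bond being made. The optimised structure has C7-C9 at 1.85 Å at the transition state, set against C7-C9 at 1.52 Å at the product end of the path. The blind forecast of 2.15 Å for C7-C9 at the transition state is 0.30 Å longer than the calculated value. The bond being broken appears as C7-C2 at 1.53 Å at the reactant end of the path and as C7-C2 at 1.86 Å at the transition state. The forecast of 2.25 Å for C7-C2 is 0.39 Å longer than the calculated value. C7-C9 at the transition state, 1.85 Å, and C7-C2, 1.86 Å, are about the same.

Electronic structure is the remaining question, and the bond orders are of Wiberg's kind, in the IAO basis and the charges are IAO charges, at B3LYP-D3(BJ)/def2-SVP. At the saddle point the computed structure carries a bond order of 0.45 for C7-C9 at the transition state and a bond order of 0.46 for C7-C2. Around the ring stand a bond order of 1.28 for C2-C3 and a bond order of 1.35 for C5-C1. Beside these come a bond order of 1.30 for C9-C5 and a bond order of 1.49 for C1-C3. The carbon on the move has C7 with a charge of 0.52 e at the reactant end of the path and C7 with a charge of 0.51 e at the transition state. The ring carbon at the old site has C2 with a charge of -0.01 e at the reactant end of the path and C2 with a charge of 0.01 e at the transition state. The ring carbon at the new site has C9 with a charge of -0.16 e at the reactant end of the path and C9 with a charge of -0.16 e at the transition state.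

The course of the step can now be described. Along the path the bonds change in one stage, and along the path C7-C2 and C7-C9 change together. C7-C9 stands at 48% of its change in bond order at the transition state, and C7-C2 stands at 51% of its change in bond order. On average the two forming and breaking bonds stand at 49% of their change in bond order, with a synchronicity of 0.97 at the transition state. C7-C2 and C7-C9 are about equally far along at the transition state. The blind forecast that the transition state would be central holds: the transition state is central.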